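How high is the barrier when this azide meets this alkyne, and what does the transition state look like?

Take it in the order a forecaster had to. The forecaster could see the structures, the bonds that change, the level and the medium. It could see no number of the calculation. The step as drawn is `Clc1ccc([N:6]=[N+:8]=[N-:3])cc1.COC(=O)C[C:7]#[C:2]C>>COC(=O)C[c:7]1[n:3][n:8][n:6](-c2ccc(Cl)cc2)[c:2]1C`.

The step drawn here, read from left to right, is a 1,3-dipolar cycloaddition of an azide to an alkyne.

Partner A is `[N-:3]=[N+:8]=[N:6]c1ccc(Cl)cc1`, which bears N3, N6 and N8, and partner B is `C[C:2]#[C:7]CC(=O)OC`, which bears C2 and C7. Two bonds form, N6-C2 and N3-C7, and a five-membered ring closes. N6 carries the chlorophenyl ring, C2 the methyl group and C7 the methylene that leads to the ester group.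

Now follow the forecaster's reasoning from those structures. The forecaster reasoned that the methylene would insulate the ester group from the triple bond. It thought the para chlorine would make the azide only mildly more reactive. The forecaster judged the pair to be unactivated, and it expected the bending of both partners out of linearity to be the main cost of the barrier. For the geometry, the forecaster reasoned that N3 would be the exposed end of the dipole. It expected N3-C7 to be somewhat more advanced. It expected N6-C2 to trail slightly because of the aryl and methyl groups on those two atoms. The forecaster concluded that the transition state would sit in the middle of the path.

Now we can turn to the calculation, beginning with the geometry. Its saddle point has a single imaginary frequency of 330i cm-1. The saddle-point structure has N6-C2 measuring 2.34 Å at the transition state. The forecast of 2.30 Å for N6-C2 was 0.04 Å too short, which counts as a hit. The second new bond appears as N3-C7 measuring 2.13 Å. The forecast of 2.20 Å for N3-C7 was 0.07 Å too long, which counts as a hit.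

How high does that structure lie? Unless something else is named, an energy here is an electronic energy at ωB97M-V/def2-TZVP on geometries from B3LYP-D3(BJ)/def2-SVP in the gas phase and a barrier is counted from the separated molecules. Level after level on the same structures (the saddle point and the minima on both sides, from B3LYP-D3(BJ)/def2-SVP), the barrier in electronic energy above the separated molecules in the gas phase reads 12.7 kcal/mol at B3LYP-D3(BJ)/def2-SVP, 16.2 kcal/mol at B3LYP-D3(BJ)/def2-TZVP, 18.9 kcal/mol at M06-2X/6-311+G(d,p), 13.3 kcal/mol at PBE0-D3(BJ)/def2-SVP and 18.7 kcal/mol at ωB97M-V/def2-TZVP. The blind forecast of 27.0 kcal/mol for the barrier in electronic energy above the separated molecules at ωB97M-V/def2-TZVP//B3LYP-D3(BJ)/def2-SVP in the gas phase was 8.3 kcal/mol too high.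

You may ask next what the partners pay for reaching that shape, and what they get back from each other. The 18.0 kcal/mol of electronic energy to distort partner A, the 8.8 kcal/mol of electronic energy to distort partner B and the electronic interaction energy of -14.1 kcal/mol between them add up to the barrier of 12.7 kcal/mol in electronic energy above the separated molecules at B3LYP-D3(BJ)/def2-SVP in the gas phase.

The frontier orbitals of the separate molecules come next. The gap from the HOMO of partner A to the LUMO of partner B at B3LYP-D3(BJ)/def2-SVP, 6.6 eV, is larger than the gap from the HOMO of partner B to the LUMO of partner A at B3LYP-D3(BJ)/def2-SVP, 5.6 eV.

That leaves the last question, how far the structure has travelled along the path. For this, by bond order is meant the Wiberg bond order in the IAO basis, by charge the IAO charge, at B3LYP-D3(BJ)/def2-SVP. Looking at the flow of charge between the partners, partner A has taken up 0.08 e of charge at the transition state, and partner B has given up 0.08 e of charge at the transition state. The forming bonds appear as N6-C2 with a bond order of 0.21 at the transition state and N3-C7 with a bond order of 0.30. The azide chain and the triple bond show N6-N8 with a bond order of 1.42, N8-N3 with a bond order of 2.11 and C2-C7 with a bond order of 2.47. For comparison, the finished ring has N6-C2 measuring 1.37 Å at the product end of the path and N3-C7 measuring 1.36 Å. Measured against the product, N6-C2 has covered 17% of the way to its product bond order at the transition state, and N3-C7 has covered 23% of the way to its product bond order. The two forming bonds have made 20% of their change in bond order on average. The blind forecast that the transition state would be central does not hold: this is an early transition state.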